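Notes to self on a pair that differs in one group. Reading the drawings: the hydroxymethyl case is `O=c1o[cH:2][cH:7][c:9](-c2ccccc2)[cH:1]1.OC[C:6]#[CH:3]>>O=C1O[C@H:2]2[CH:7]=[C:9](c3ccccc3)[C@@H:1]1[C:6](CO)=[CH:3]2` and the trifluoromethyl case is `O=c1o[cH:2][cH:7][c:9](-c2ccccc2)[cH:1]1.FC(F)(F)[C:6]#[CH:3]>>O=C1O[C@@H:2]2[CH:7]=[C:9](c3ccccc3)[C@H:1]1[C:6](C(F)(F)F)=[CH:3]2`. The ring partner `O=c1[cH:1][c:9](-c2ccccc2)[cH:7][cH:2]o1` is common to both: the carbonyl carbon sits next to C1, the ring oxygen next to C2, and the phenyl group stands on C9, beside C1. C1 and C2 have two ring atoms between them on either path round the ring, and the two alkyne carbons bridge them. C1-C6 and C2-C3 are the two bonds that form, C9-C7 rises to a double bond, C3-C6 drops from a triple to a double bond, and C1-C9 and C2-C7 drop to single bonds. What varies is the alkyne, `[CH:3]#[C:6]CO` against `[CH:3]#[C:6]C(F)(F)F`. The varied group stands directly on C6, an atom that gains a bond, and C3 at the other end of the triple bond carries a hydrogen.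

What does the swap do to the barrier? Does the bond at C6 respond, the bond at C3, or both? What happens to the charge on the alkyne carbons?

Convention for these notes: barriers are counted from the separated molecules; unless something else is named they are given in electronic energy, in the gas phase, at ωB97M-V/def2-TZVP//B3LYP-D3(BJ)/def2-SVP. Side by side, going from the trifluoromethyl member to the hydroxymethyl member raises the barrier in electronic energy above the separated molecules at ωB97M-V/def2-TZVP//B3LYP-D3(BJ)/def2-SVP in the gas phase by 1.2 kcal/mol, from 19.8 kcal/mol to 21.0 kcal/mol.

Now the two saddle points, bond by bond and charge by charge. For reading them, charges are IAO charges and bond orders are Wiberg bond orders in the IAO basis, at B3LYP-D3(BJ)/def2-SVP. The group sits on C6, and C1-C6 is the bond to ask about. In the optimised structures, C1-C6 at the transition state of the hydroxymethyl member, 2.31 Å, is longer than that bond at the transition state of the trifluoromethyl member, 2.24 Å. Then the far end of the alkyne: C2-C3 at the transition state of the hydroxymethyl member, 2.15 Å, is shorter than that bond at the transition state of the trifluoromethyl member, 2.26 Å. Within each member, how evenly do the two bonds run? C2-C3 at the transition state of the hydroxymethyl member, 2.15 Å, is shorter than C1-C6, 2.31 Å. For the trifluoromethyl member, C1-C6 at the transition state of the trifluoromethyl member, 2.24 Å, and C2-C3, 2.26 Å, are about the same, and at the transition state of the trifluoromethyl member, C1-C6 and C2-C3 are about equally far along. Where on the path do both saddle points sit? The transition state is early in both members.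

Charges on the two alkyne carbons come next. At the substituted end, the charge on C6 at the transition state of the hydroxymethyl member, -0.03 e, is more positive than that at the transition state of the trifluoromethyl member, -0.09 e. At the hydrogen-bearing end, the charge on C3 at the transition state of the hydroxymethyl member, -0.23 e, is more negative than that at the transition state of the trifluoromethyl member, -0.18 e. On the ring side, the two members are about the same in the charge on C1 and the charge on C2, all at the transition state.

Where does the step end? In the calculation, the reaction energy in electronic energy between the separate, relaxed molecules of the two sides at ωB97M-V/def2-TZVP//B3LYP-D3(BJ)/def2-SVP in the gas phase for the trifluoromethyl member, -46.4 kcal/mol, is lower than that for the hydroxymethyl member, -42.6 kcal/mol.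

Does the C2-C3 distance go along with the barrier in this pair?

In this pair the lower barrier in electronic energy above the separated molecules at ωB97M-V/def2-TZVP//B3LYP-D3(BJ)/def2-SVP in the gas phase goes with the longer C2-C3 distance at the transition state.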